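Let us begin with what the forecaster had on the board and what it lacked. It had the two drawn structures, the list of bonds that change, and the question; of the calculation it had nothing. We write the reactant as `CN1N[C:7](=O)[O:9][CH:8]=[CH:5]1` and the product as `CN1N[C:7](=O)[CH:5]1[CH:8]=[O:9]`.

What can we read off the drawings ourselves? The reactant is a ring of six atoms in which the carbonyl carbon C7 is bonded to the ring oxygen O9, and O9 is bonded to the alkene carbon C8, which is double-bonded to C5. In the product C7 sits on C5, the ring has four atoms, and C8 hangs outside it as an aldehyde carbon with O9. So C7-C5 forms, C7-O9 breaks, C8-O9 rises to a double bond, and C8-C5 drops to a single bond. The reacting atoms C7, O9, C8 and C5 close a ring of four atoms at the transition state.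

Now the forecast. The forecaster pictured an acyl group shifting from oxygen to carbon across a three-atom unit, through a four-centre arrangement. It reasoned that a concerted shift of this kind is electronically disfavoured. The forecaster thought the migrating group would ease this, since the carbonyl oxygen on C7 and the lone pairs on O9 could let the electrons reorganise by another route. It reasoned that the ring keeps C7 and C5 close, and that the nitrogen on C7 would support positive character at that carbon while the oxygen bond loosens. The barrier was still expected to be high. For the geometry, the forecaster argued that the four-centre constraint would keep both partial bonds at intermediate lengths. Neither bond was expected to run ahead of the other, so the saddle point should lie in the middle of the path.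

We turn to the optimised saddle point, and we take the geometry before any energy. It carries a single imaginary frequency of 653i cm-1. For the new carbon-carbon contact we find a C7-C5 distance of 2.27 Å at the transition state, against a C7-C5 distance of 1.56 Å at the product end of the path. The blind forecast of 2.10 Å for C7-C5 at the transition state came out 0.17 Å too short. The bond to oxygen starts with a C7-O9 distance of 1.38 Å at the reactant end of the path, and the saddle point shows a C7-O9 distance of 2.05 Å at the transition state. On that length, the forecast of 1.95 Å for C7-O9 came out 0.10 Å too short, which counts as a hit.

How far has each bond come electronically? A word on definitions for the board: bond orders are Wiberg bond orders in the IAO basis and charges are IAO charges, at B3LYP-D3(BJ)/def2-SVP. The calculation finds a C7-C5 bond order of 0.23 at the transition state and a C7-O9 bond order of 0.26. In terms of progress, C7-C5 has covered 25% of the way to its product bond order, while C7-O9 has covered 75% of the way to its product bond order. By this measure the breaking of C7-O9 leads, so the guess that neither bond would run ahead does not hold. We also note that on average the two forming and breaking bonds stand at 50% of their change in bond order. As to where the saddle point lies on the path, the blind forecast that the transition state would be central holds: the saddle point is central.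

The oxygen and the carbon that trade C7 between them are worth a look as well. We have O9 with a charge of -0.32 e at the reactant end of the path and O9 with a charge of -0.50 e at the transition state. Next to it stand C5 with a charge of -0.11 e at the reactant end of the path and C5 with a charge of -0.23 e at the transition state.

That leaves the height of the saddle point. The convention comes before the value: energies are given in electronic energy at ωB97M-V/def2-TZVP//B3LYP-D3(BJ)/def2-SVP in the gas phase, unless something else is named, and a barrier is counted from the minimum at the reactant end of the path. With two other functionals on the same geometries we get a 63.8 kcal/mol barrier in electronic energy above the minimum at the reactant end of the path at B3LYP-D3(BJ)/def2-SVP in the gas phase and a 68.3 kcal/mol barrier in electronic energy above the minimum at the reactant end of the path at M06-2X/def2-TZVP//B3LYP-D3(BJ)/def2-SVP in the gas phase. The value we put in the box on the board is a 64.8 kcal/mol barrier in electronic energy above the minimum at the reactant end of the path at ωB97M-V/def2-TZVP//B3LYP-D3(BJ)/def2-SVP in the gas phase. The blind forecast of 38.0 kcal/mol for the barrier in electronic energy above the minimum at the reactant end of the path at ωB97M-V/def2-TZVP//B3LYP-D3(BJ)/def2-SVP in the gas phase came out 26.8 kcal/mol too low.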